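`CC[c:3]1o[n:2][c:9](N)[cH:1]1`

Which bonds have to be made and broken between N2, C3, C1 and C9? You read that off the drawing: `CC[c:3]1o[n:2][c:9](N)[cH:1]1>>CC[C:3]12O[N:2]1[C:9](N)=[CH:1]2`. In this step, as in every member of its class, a carbon-nitrogen bond forms, an aromatic carbon-carbon bond becomes a double bond, an aromatic carbon-carbon bond becomes a single bond, an aromatic carbon-nitrogen bond becomes a single bond, an aromatic carbon-oxygen bond becomes a single bond and an aromatic nitrogen-oxygen bond becomes a single bond; the members are steps that start from one molecule, all from two public data sets and recomputed here. Of a structure only the changing bonds, and which of them have an atom in common, decide on membership; 10 non-hydrogen atoms is the largest member's size.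

Take the bond that has to be made: C3-N2 forms, straight across the ring. What do you start from? The reactant is an isoxazole, a five-membered ring that runs from C3 through the oxygen to N2, on to C9, then C1, and back to C3. C3 carries the ethyl group, C9 carries the amino group, and C1 carries the one ring hydrogen. As drawn, the ring has its double bonds at C3-C1 and C9-N2. What happens to those two? C3-C1 drops to a single bond, and C9-N2 drops to a single bond. Where is the double bond of the product? C9-C1 rises to a double bond. What is new in the product? You now have a three-membered ring of C3, the oxygen and N2, sharing the new bond with a four-membered ring of C3, C1, C9 and N2. C3 bears the ethyl group, the oxygen, C1 and N2, while N2 bears three ring bonds and no hydrogen.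

In this class one molecule passes through the saddle point; its barriers here are measured from the minimum at the reactant end of the path, at B3LYP-D3(BJ)/def2-SVP, gas phase, on that level's own geometries and harmonic frequencies. No vibration is ever at rest; what all of them keep at absolute zero is the zero-point energy, and its change enters the barrier. This step has an electronic barrier of 89.4 kcal/mol; with zero-point energy it stands at 85.9 kcal/mol: a correction of -3.5 kcal/mol. 32 of this class's steps give a median correction of -3.2 kcal/mol; their middle four fifths span -3.6 kcal/mol to -2.5 kcal/mol; the step told here lies inside that range. An estimate for a further step of the class: its electronic barrier with 3.2 kcal/mol taken off, give or take 0.7 kcal/mol; at least four counted steps in five bear that out. Here: 86.2 kcal/mol with the median correction, 85.9 kcal/mol by the calculation: 0.3 kcal/mol apart, inside the margin.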